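Look at the two lactones as drawn: the 2-furyl member, `O=[C:8]1[CH2:6][CH:2]=[CH:3][C@H:4](c2ccco2)[O:1]1`, and the cyclopentyl member, `O=[C:8]1[CH2:6][CH:2]=[CH:3][C@H:4](C2CCCC2)[O:1]1`. In each, a six-membered ring runs from O1 to the carbonyl carbon C8, on to the methylene carbon C6, then through C2, C3 and C4, and back to O1. The one group that differs sits on C4: a 2-furyl group in one member, a cyclopentyl group in the other. Is C4 a bystander? Take the step for the 2-furyl member: `O=[C:8]1[CH2:6][CH:2]=[CH:3][C@H:4](c2ccco2)[O:1]1>>O=[C:8]=[O:1].c1coc(/[CH:4]=[CH:3]/[CH:2]=[CH2:6])c1`. You can see that C4-O1 breaks, so the group stands on a reacting atom itself. C6-C8 breaks in the same step, and carbon dioxide leaves. What happens to the remaining bonds? C6-C2 rises to a double bond, C3-C4 rises to a double bond, and C2-C3 drops to a single bond. O1-C8 rises to a double bond in the carbon dioxide. The other product is a diene with the group from C4 on its end.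

What would you expect from the structures alone? The forecaster reasoned that partial positive character would develop on C4 at the transition state. It reasoned that a 2-furyl ring could conjugate with that centre and stabilise the transition state. It thought that a cyclopentyl ring would offer only weak donation and no conjugation of that kind. The forecaster expected the 2-furyl member to have the lower barrier. It judged how wide that gap should be, too.

Now the barriers. What follows is electronic energy at ωB97M-V/def2-TZVP on geometries from B3LYP-D3(BJ)/def2-SVP in the gas phase wherever nothing else is named, with each barrier counted from the reactant at its lowest located minimum. The blind forecast that the 2-furyl member would have the lower barrier holds: the barrier in electronic energy above the reactant at its lowest located minimum at ωB97M-V/def2-TZVP//B3LYP-D3(BJ)/def2-SVP in the gas phase for the cyclopentyl member, 42.5 kcal/mol, is higher than that for the 2-furyl member, 35.4 kcal/mol. On the size of the gap, the blind forecast of 3.0 kcal/mol for the gap by which the 2-furyl member would lie below the other, both barriers taken in electronic energy above the reactant at its lowest located minimum at ωB97M-V/def2-TZVP//B3LYP-D3(BJ)/def2-SVP in the gas phase, came out 4.1 kcal/mol too small. Side by side, the barrier in electronic energy above the reactant at its lowest located minimum at ωB97M-V/def2-TZVP//B3LYP-D3(BJ)/def2-SVP in the gas phase of the 2-furyl member lies 7.1 kcal/mol below that of the cyclopentyl member.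

Now look inside each transition state. Bond orders are Wiberg bond orders in the IAO basis and charges are IAO charges, at B3LYP-D3(BJ)/def2-SVP. The group stands on C4. The bond to ask about next is C4-O1, set against C6-C8. How do those two bonds stand in each member? C4-O1 is further along than C6-C8 at the transition state of the 2-furyl member, and at the transition state of the cyclopentyl member, C6-C8 is less advanced than C4-O1. How evenly do they change? The synchronicity at the transition state of the 2-furyl member, 0.54, is smaller than that at the transition state of the cyclopentyl member, 0.64. And C4 itself, the atom that carries the group? The charge on C4 at the transition state of the cyclopentyl member, 0.07 e, is more positive than that at the transition state of the 2-furyl member, 0.01 e. What about the other reacting atoms? The two members are about the same in the mean share of their change in bond order that the two breaking bonds have made, the charge on C6, the charge on O1 and the charge on C8, all at the transition state. Where on the path does each transition state stand? The transition state is central in both members.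

Where does the step end? The reaction energy in electronic energy between the separate, relaxed molecules of the two sides at ωB97M-V/def2-TZVP//B3LYP-D3(BJ)/def2-SVP in the gas phase for the 2-furyl member, -3.2 kcal/mol, is lower than that for the cyclopentyl member, 3.7 kcal/mol.

Last, you can ask how far the effect hangs on the method. The barrier in electronic energy above the reactant at its lowest located minimum at B3LYP-D3(BJ)/def2-SVP in the gas phase for the 2-furyl member, 27.4 kcal/mol, is lower than that for the cyclopentyl member, 36.9 kcal/mol.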